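Look first at what sits on the reacting atoms, because everything today starts from the drawing. In the ketene `O=[C:6]=[CH:4]F`, the central carbon C6 carries the doubly bonded oxygen, and its neighbour C4 carries a fluorine and a hydrogen. In the aldehyde `CC(C)(C)OC[CH:1]=[O:2]`, C1 carries O2 and a hydrogen. Next to C1 stands a methylene group, and an ether oxygen links that methylene group to a tert-butyl group.

What has to happen to these two molecules? The product `CC(C)(C)OC[C@@H:1]1[O:2][C:6](=O)[C@H:4]1F` holds a four-membered lactone ring. Two bonds form, C4-C1 and C6-O2. C4-C6 drops to a single bond, and C1-O2 drops to a single bond.

So what would you expect from these structures alone? The forecaster reasoned that C6 was strongly electrophilic and that the fluorine on C4 should strengthen this pull. It expected the lone pair of O2 to attack C6 first. The forecaster pictured a zwitterion-like arrangement at that stage, with an oxocarbenium-type centre at C1. It argued that the neighbouring tert-butoxymethyl group could give that centre little support, so closure of C4 onto C1 would have to come second. Therefore the forecaster expected a single transition state on a path that would run in two stages. The forecaster judged that charge separation would have to build before the ring closed, and that the transition state would lie centrally between complex and product. It also reasoned that the fluorine should lower the barrier somewhat and that the poorly supported charge at C1 should raise it.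

Now to the calculation, and first a word on the numbers you are about to meet: barriers are counted from the complex of the two partners; unless something else is named they are given in electronic energy, in the gas phase, at B3LYP-D3(BJ)/def2-SVP. And by bond order is meant the Wiberg bond order in the IAO basis.

Where do the atoms stand near the reactant end of the path? Keep your eye on the two new contacts. 1% into the stretch of the path in which the bonds change, the electronic energy at B3LYP-D3(BJ)/def2-SVP in the gas phase stands at 9.4 kcal/mol above the complex of the two partners; C4-C1 is 2.78 Å long (bond order 0.04), C6-O2 is 2.19 Å long (0.12).

How high is the climb? The calculation gives a barrier in electronic energy above the complex of the two partners at B3LYP-D3(BJ)/def2-SVP in the gas phase that comes to 15.5 kcal/mol. Beside it stands a barrier in electronic energy above the complex of the two partners at ωB97M-V/def2-TZVP//B3LYP-D3(BJ)/def2-SVP in the gas phase that comes to 17.5 kcal/mol. On the height, the blind forecast of 28.0 kcal/mol for the barrier in electronic energy above the complex of the two partners at B3LYP-D3(BJ)/def2-SVP in the gas phase came out 12.5 kcal/mol too high.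

Where on the path does the saddle point lie? The transition state comes at 27% of the stretch of the path in which the bonds change. The blind forecast that the transition state would be central does not hold: judged by how far the bond changes have come, the transition state is early.

Do the bonds change together or one after the other? Take each new bond in turn and ask where it reaches the midpoint of its change. C6-O2 reaches half of its change at 31% of the stretch of the path in which the bonds change, and C4-C1 reaches half of its change at 45% of that stretch. As for the sequence, the blind forecast that C6-O2 would change before C4-C1 along the path has the numbers leaning in its favour: they put C6-O2 ahead, though not by enough on every measure for a firm call. The forecast that the path would run in two stages does not hold: along the path the bonds change in one stage.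

Now go on to the product end of the path and look at the same two bonds once more. 99% into the stretch of the path in which the bonds change, the electronic energy at B3LYP-D3(BJ)/def2-SVP in the gas phase stands at 20.5 kcal/mol below the complex of the two partners; C4-C1 is 1.63 Å long (bond order 0.91), C6-O2 is 1.37 Å long (0.99).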